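I start from the drawings. The methyl member is `C/[N:8]=[C:7](C)/[CH:6]=[CH:2]/C`, the amino member is `C/[N:8]=[C:7](C)/[CH:6]=[CH:2]/N`. Both carry a methyl group on N8 and another on C7. C6 and C2 each bear one hydrogen. The one thing that varies is the group on C2. C2 is an atom that takes on a new bond.

What must happen? C2-N8 forms, and a ring of four atoms closes. C6-C2 drops to a single bond. C7-C6 rises to a double bond. C7-N8 drops to a single bond. The whole step, for the methyl member, is `C/[N:8]=[C:7](C)/[CH:6]=[CH:2]/C>>C[N:8]1[C:7](C)=[CH:6][CH:2]1C`.

Now the guess made from the structures alone. The forecaster reasoned that a lone pair on the amino group could support the stretched, partly made ring bond at the saddle point. It reasoned that a methyl group could do this only weakly. The forecaster thought the amino reactant would also start somewhat stabilised by conjugation through to the imine nitrogen, and that this would eat into the advantage. It therefore expected the amino member to have the lower barrier, by a limited margin.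

I need energies now, and the convention comes with them: energies are given in electronic energy at ωB97M-V/def2-TZVP//B3LYP-D3(BJ)/def2-SVP in the gas phase, unless something else is named, and a barrier is counted from the minimum at the reactant end of the path. On the two barriers, the blind forecast that the amino member would have the lower barrier holds: the barrier in electronic energy above the minimum at the reactant end of the path at ωB97M-V/def2-TZVP//B3LYP-D3(BJ)/def2-SVP in the gas phase for the methyl member, 43.1 kcal/mol, is higher than that for the amino member, 33.2 kcal/mol. The calculation puts the effect of the one change this way: the barrier in electronic energy above the minimum at the reactant end of the path at ωB97M-V/def2-TZVP//B3LYP-D3(BJ)/def2-SVP in the gas phase of the amino member lies 9.9 kcal/mol below that of the methyl member. On the size of it, the blind forecast of 4.0 kcal/mol for the gap by which the amino member would lie below the other, both barriers taken in electronic energy above the minimum at the reactant end of the path at ωB97M-V/def2-TZVP//B3LYP-D3(BJ)/def2-SVP in the gas phase, came out 5.9 kcal/mol too small.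

Next I look at the two saddle points. The varied group stands on C2. I ask about the new ring bond. The calculation finds that C2-N8 at the transition state of the methyl member, 2.03 Å, and that bond at the transition state of the amino member, 2.02 Å, are about the same. As for the place on the path, the transition state is central in both members.

Where does the step end? The calculation finds that the reaction energy in electronic energy between the minima at the two ends of the path at ωB97M-V/def2-TZVP//B3LYP-D3(BJ)/def2-SVP in the gas phase for the amino member, 16.2 kcal/mol, is higher than that for the methyl member, 13.1 kcal/mol.

One more check, the barriers at the level of the geometry itself. For one member the calculation gives a barrier of 42.8 kcal/mol in electronic energy above the minimum at the reactant end of the path at B3LYP-D3(BJ)/def2-SVP in the gas phase for the methyl member. For its partner the calculation gives a barrier of 33.6 kcal/mol in electronic energy above the minimum at the reactant end of the path at B3LYP-D3(BJ)/def2-SVP in the gas phase for the amino member.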